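How high is the barrier of `C(N1C(/C=C/C(=C/[C@@H](C)CC)C)=CC2=C(Cl)C([C@@](OC(C)=O)(C)C(=O)C2=C1)=O)[C:2]#[CH:7].c1(ccc([N:8]=[N+:4]=[N-:5])cc1)OC>>C(/C(C)=C/[C@@H](C)CC)=C\C1N(C=C2C(=O)[C@](C(=O)C(=C2C=1)Cl)(OC(C)=O)C)C[c:2]1[n:5][n:4][n:8](-c2ccc(cc2)OC)[cH:7]1`, and how long are C7-N8 and C2-N5 at the saddle?

On seeing the structures, the forecaster reasoned that a methylene group cut the alkyne off from the electron-poor bicyclic core. It reasoned that the alkyne would therefore behave much like a simple propargyl amine. Only a mild inductive pull from the ring nitrogen was expected. The forecaster judged that the methoxyphenyl group would offer little acceleration with an unactivated alkyne. The barrier should therefore resemble that of ordinary azide and alkyne pairs, because both partners should have to distort. The forecaster thought that the large substrate would gain dispersion contacts with the aryl ring before reaction. Part of that gain should be lost at the transition state, and this should add some height.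

For the lengths, the forecaster mistook the terminal azide nitrogen N5 for the more nucleophilic end, which in an azide is the substituted nitrogen, and reasoned that N5 was unhindered. On that basis, it expected N5 to bond more readily than the aryl-bearing N8. The substituent on C2 should stretch C2-N5 slightly, but on that view N8 should be the more reluctant partner. The forecaster concluded that C2-N5 would be modestly shorter than C7-N8.

This is a cycloaddition of an azide to a terminal alkyne that gives the 1,4-triazole.

In the drawn reactants, C7 is the terminal alkyne carbon and C2 carries the methylene group. N8 bears the anisyl ring, and N5 is the terminal azide nitrogen. In the product, C7-N8 and C2-N5 are new bonds of a five-membered ring.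

Behind the energies and structures stands OrbMol v2, a neural network potential. The potential approximates ωB97M-V with def2-TZVPD. Geometries and energies both carry a correction from a small network taught on like steps at the potential's target DFT level. The zero is the partners' complex, with gas-phase electronic energy.

Overall, the step has a -69.9 kcal/mol reaction energy from the first minimum to the last. For the climb itself, the computation returns a barrier that comes to 22.4 kcal/mol. The blind forecast of 23.0 kcal/mol for the barrier ended up 0.6 kcal/mol too high. The barrier starts from a single arrangement and conformer of the partners, and a lower one is not ruled out.

Next comes the saddle point, and with it the bonds. GFN2-xTB gave both the charges and the Wiberg bond orders. The two forming bonds show a C7-N8 bond order of 0.27 at the saddle and a C2-N5 bond order of 0.27. The alkyne unit has a C7-C2 bond order of 2.57. Within the azide unit, the optimised structure has an N8-N4 bond order of 1.44 and an N4-N5 bond order of 2.08.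

The product structure has a C7-N8 distance of 1.35 Å at the end of the path and C2-N5 measuring 1.36 Å in the path's last minimum. The saddle point, by comparison, has a C7-N8 length of 2.11 Å at the saddle. The guess of 2.21 Å for C7-N8 ended up 0.10 Å too long. C2-N5 in the transition structure, 2.15 Å, is longer than C7-N8, 2.11 Å. The blind guess of 2.13 Å for C2-N5 in the transition structure turned out 0.02 Å too short.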